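What could the forecaster see, and what could it not? It could see the drawn structures and the bonds that change; it could see no number from any calculation. The reaction as drawn is `O(C)c1ccc(Cc2c(c3[c:7]([O-:2])c(Cl)cc(c3o2)Cl)C)cc1.c1(F)ccc(cc1)[CH2:4][Br:9]>>c1(c(oc2c(cc(Cl)[c:7]([O:2][CH2:4]c3ccc(F)cc3)c21)Cl)Cc1ccc(cc1)OC)C.[Br-:9]`.

As drawn, the step is a substitution of halide by an aryloxide.

On the left stand the substrate, whose O2 sits on the ring carbon C7 and carries the formal negative charge, and the fluorobenzyl bromide, whose methylene carbon C4 bears Br9. On the right, one bond has formed, O2-C4, and one has broken, C4-Br9.

What might structures alone allow one to say about the height of this step? The forecaster reasoned that the barrier had to pay for giving up part of the binding between the two partners. The forecaster judged the oxygen anion a fairly weak nucleophile. It reasoned that the ring and the two chlorine atoms would delocalize and reduce its charge, and that this would raise the barrier. The forecaster expected the benzylic carbon to work the other way, and it judged bromide a good leaving group. The forecaster concluded with one figure for the barrier. Two lengths should complete the forecast: a carbon-bromine bond stretched from its normal length, and a forming oxygen-carbon bond that should remain long.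

A height has to be defined before it means anything: gas-phase free energy (low modes treated after Grimme, 1 atm and 298 K) is meant, counted from the two partners' complex, unless noted.

Behind both geometries and energies stands OrbMol v2, a neural network potential.

How high is the step, then? The calculation arrives at a 15.5 kcal/mol barrier. A single initial conformer lies behind the barrier.

The blind forecast of 13.0 kcal/mol for the barrier ended up 2.5 kcal/mol too low.

To judge what each bond is doing, the terms need fixing: charges and Wiberg bond orders are those of GFN2-xTB. Which way has charge moved between the two partners? The substrate has given up charge at the transition state, and the fluorobenzyl bromide has taken up charge at the transition state. What about the tie of the oxygen to its ring? That tie comes with a bond order of 1.32 for C7-O2 in the transition structure.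

Now the bond that forms, where a reference is needed first. The structures give O2-C4 of length 1.46 Å at the product end of the path. Beside that stand a bond order of 0.30 for O2-C4 in the transition structure and O2-C4 measuring 2.03 Å in the transition state.

The forecast of 2.03 Å for O2-C4 came out right to the printed digit.

The bond that breaks needs a reference too, and it comes with C4-Br9 measuring 1.99 Å at the path's start. Set next to it are a bond order of 0.44 for C4-Br9 at the saddle point and C4-Br9 measuring 2.54 Å in the transition state.

The forecast of 2.38 Å for C4-Br9 came out 0.16 Å too short. The potential aims to copy ωB97M-V in def2-TZVPD.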